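Student: Looking at `Brc1ccc([CH2:1][OH:7])cc1.CC(C)[CH:3]=[O:9]>>Brc1ccc([CH:1]=[O:7])cc1.CC(C)[CH2:3][OH:9]`, which bonds change, and what barrier does the calculation give for this step?

Tutor: The bonds to make are H1-C3 and H7-O9, and the bonds to break are H1-C1 and O7-H7. As drawn, from left to right, this step is an uncatalysed transfer of two hydrogens from an alcohol to a carbonyl group.

Take the two molecules one at a time. The alcohol `Brc1ccc([CH2:1][OH:7])cc1` is a benzene ring with a bromine atom on one carbon and, on the ring carbon opposite, the carbon C1. C1 is a methylene carbon: it bears the ring, the oxygen O7, the named hydrogen H1 and a second hydrogen that stays where it is. O7 bears C1 and the named hydrogen H7. The carbonyl partner `CC(C)[CH:3]=[O:9]` is isobutyraldehyde. Its carbon C3 bears a hydrogen, an isopropyl group and the oxygen O9, which is joined to C3 by a double bond and bears nothing else.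

Now trace the two hydrogens. H1 leaves C1 as H1-C1 breaks, and it arrives on C3 as H1-C3 forms. H7 leaves O7 as O7-H7 breaks, and it arrives on O9 as H7-O9 forms. H1 thus passes from carbon to carbon, and H7 from oxygen to oxygen. The ring, the bromine atom and the isopropyl group keep all their bonds.

C1-O7 rises to a double bond, which gives the aldehyde `[O:7]=[CH:1]c1ccc(Br)cc1`, where C1 bears the ring, one hydrogen and O7. C3-O9 drops to a single bond, which gives the alcohol `CC(C)[CH2:3][OH:9]`, where C3 now bears the former H1 and O9 bears the former H7.

Both barriers are electronic energies in the gas phase, counted from the separated molecules, on geometries from B3LYP-D3(BJ)/def2-SVP. This step's barrier is 23.2 kcal/mol at B3LYP/def2-SVP and 16.3 kcal/mol at B3LYP-D3(BJ)/def2-SVP: it moves by -6.9 kcal/mol. For that change the class's median is -4.9 kcal/mol over 38 steps computed alike; eight of ten lie between -7.0 kcal/mol and -4.0 kcal/mol; this step lies inside that span. The barrier at B3LYP/def2-SVP with the class's median added came within 2.1 kcal/mol of the barrier at B3LYP-D3(BJ)/def2-SVP in eight of ten or more of these steps: allow for as much on a next step of the class. Tried on this step: 18.3 kcal/mol expected, 16.3 kcal/mol found at B3LYP-D3(BJ)/def2-SVP: off by 2.0 kcal/mol, inside the allowance. On the same geometries the more reliable ωB97M-V/def2-TZVP gives this step a barrier of 25.4 kcal/mol.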